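Start with the drawing and ask what sits on the atoms that react. Here is the reaction: `Br[C:5]([CH:3]=[CH2:6])=[CH2:9].COC(=O)[C:4](F)=[CH2:8]>>COC(=O)[C@:4]1(F)[CH2:9][C:5](Br)=[CH:3][CH2:6][CH2:8]1`. In the first molecule a bromine sits on C5, and C5 also carries the methylene end C9. C3 bears only a hydrogen and joins C5 to the other methylene end, C6. In the second molecule C4 carries a fluorine and the ester group, while C8 is a bare methylene end.

The step drawn here, read from left to right, is a Diels-Alder reaction.

Which bonds change? C6-C8 forms and C9-C4 forms, and the product is a six-membered ring. C3-C5 rises to a double bond, while C6-C3, C5-C9 and C8-C4 each drop to a single bond.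

How high should the climb be? The forecaster reasoned that building a quaternary carbon at C4 would raise the barrier. It reasoned that a one,three relation between the ester carbon and the bromine carbon should put this path a bit higher. What about the whole reaction? The forecaster reasoned that turning two pi bonds into two new carbon-carbon single bonds should release energy, and it expected the quaternary carbon and the ester's lost conjugation to temper that gain slightly.

Now to the calculation. Unless something else is named, an energy here is an electronic energy at ωB97M-V/def2-TZVP on geometries from B3LYP-D3(BJ)/def2-SVP in the gas phase, and a barrier is counted from the separated molecules. How high is the saddle point? The calculation finds a 19.2 kcal/mol barrier in electronic energy above the separated molecules at ωB97M-V/def2-TZVP//B3LYP-D3(BJ)/def2-SVP in the gas phase. The blind forecast of 22.0 kcal/mol for the barrier in electronic energy above the separated molecules at ωB97M-V/def2-TZVP//B3LYP-D3(BJ)/def2-SVP in the gas phase came out 2.8 kcal/mol too high.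

That is the bare electronic energy, so you can now go through the other kinds. Count the zero-point energy and you reach a 20.6 kcal/mol barrier in electronic energy with zero-point energy above the separated molecules at ωB97M-V/def2-TZVP//B3LYP-D3(BJ)/def2-SVP in the gas phase. The enthalpy of activation is the heat content of the saddle point minus that of the separated molecules. That quantity comes to a 20.0 kcal/mol barrier in enthalpy above the separated molecules at ωB97M-V/def2-TZVP//B3LYP-D3(BJ)/def2-SVP in the gas phase. Next stands a 33.8 kcal/mol barrier in free energy (harmonic, 1 atm) above the separated molecules at ωB97M-V/def2-TZVP//B3LYP-D3(BJ)/def2-SVP in the gas phase. What happens when you treat the low modes another way? You get a 34.6 kcal/mol barrier in free energy (low modes after Grimme, 1 atm) above the separated molecules at ωB97M-V/def2-TZVP//B3LYP-D3(BJ)/def2-SVP in the gas phase. With the standard state changed, the harmonic treatment gives a 31.9 kcal/mol barrier in free energy (harmonic, 1 M) above the separated molecules at ωB97M-V/def2-TZVP//B3LYP-D3(BJ)/def2-SVP in the gas phase. With the low modes treated the other way as well, you arrive at a 32.7 kcal/mol barrier in free energy (low modes after Grimme, 1 M) above the separated molecules at ωB97M-V/def2-TZVP//B3LYP-D3(BJ)/def2-SVP in the gas phase.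

Now keep the geometries and change the level. The barrier in electronic energy above the separated molecules in the gas phase, always with the saddle point and the minima on both sides as optimised at B3LYP-D3(BJ)/def2-SVP, comes to 12.7 kcal/mol at B3LYP-D3(BJ)/def2-SVP, 20.8 kcal/mol at B3LYP/6-31G(d), 16.9 kcal/mol at ωB97X-D/def2-SVP, 20.0 kcal/mol at ωB97X-D/def2-TZVP and 19.2 kcal/mol at ωB97M-V/def2-TZVP. Which shift goes with which level? Set against B3LYP-D3(BJ)/def2-SVP, B3LYP/6-31G(d)//B3LYP-D3(BJ)/def2-SVP raises the barrier, counted from the separated molecules, by 8.1 kcal/mol, both in electronic energy in the gas phase. Next, set against B3LYP-D3(BJ)/def2-SVP, ωB97X-D/def2-SVP//B3LYP-D3(BJ)/def2-SVP raises the barrier, counted from the separated molecules, by 4.2 kcal/mol, both in electronic energy in the gas phase. Then, set against B3LYP-D3(BJ)/def2-SVP, ωB97X-D/def2-TZVP//B3LYP-D3(BJ)/def2-SVP raises the barrier, counted from the separated molecules, by 7.3 kcal/mol, both in electronic energy in the gas phase.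

Where does the step lead? The path closes with a -43.8 kcal/mol reaction energy in electronic energy between the minima at the two ends of the path at B3LYP-D3(BJ)/def2-SVP in the gas phase. The step shows a -47.1 kcal/mol reaction energy in electronic energy between the minima at the two ends of the path at ωB97M-V/def2-TZVP//B3LYP-D3(BJ)/def2-SVP in the gas phase. The two sides also have a -50.0 kcal/mol reaction energy in electronic energy between the separate, relaxed molecules of the two sides at ωB97M-V/def2-TZVP//B3LYP-D3(BJ)/def2-SVP in the gas phase. The blind forecast of -36.0 kcal/mol for the reaction energy in electronic energy between the separate, relaxed molecules of the two sides at ωB97M-V/def2-TZVP//B3LYP-D3(BJ)/def2-SVP in the gas phase came out 14.0 kcal/mol too high.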